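Begin with what the drawing alone allows. The first reactant `[CH2:5]=[N+:9]=[N-:2]` is a chain of three heavy atoms: a methylene carbon C5, a central nitrogen N9 that carries the formal positive charge, and a terminal nitrogen N2 that carries the formal negative charge. Its partner `CN(C)[CH:4]=[CH2:3]` is an alkene. C4 bears a dimethylamino group and one hydrogen, while C3 is an unsubstituted methylene end. The product `CN(C)[C@H:4]1[CH2:5][N:9]=[N:2][CH2:3]1` is a ring of five atoms with a nitrogen-nitrogen double bond, and the dimethylamino group still sits on C4.

Which bonds have to change to get from one drawing to the other? C5-C4 forms, and N2-C3 forms. C4-C3 drops to a single bond, and C5-N9 drops to a single bond as well. The carbon end of the three-atom chain therefore meets the substituted carbon of the alkene, and the nitrogen end meets the methylene carbon. At the transition state the reacting atoms form a ring of five atoms.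

The drawings go that far and leave three things open. Do the two new bonds close as a pair, or does one go before the other? Where on the path does the transition state lie? How high is the barrier?

A sceptic needs the terms fixed ahead of any number. On conventions: by bond order is meant the Wiberg bond order in the IAO basis, by charge the IAO charge. On energies: what follows is electronic energy at B3LYP-D3(BJ)/def2-SVP in the gas phase wherever nothing else is named, with each barrier counted from the complex of the two partners.

Now follow the path from the reactant end. What has to be known at the start of the stretch is where the two pairs of atoms stand and what the energy is there. In the calculation, 2% into the stretch of the path in which the bonds change, the electronic energy at B3LYP-D3(BJ)/def2-SVP in the gas phase stands at 11.9 kcal/mol above the complex of the two partners; C5-C4 is 2.73 Å long (bond order 0.06), N2-C3 is 2.56 Å long (0.06).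

The next thing to know is the position of the top. On this path the transition state lies at 41% of the stretch of the path in which the bonds change. How far has each new bond come at that place? The computed bond orders say that at the transition state, N2-C3 and C5-C4 are about equally far along.

How high is that top? The path's own level yields a barrier in electronic energy above the complex of the two partners at B3LYP-D3(BJ)/def2-SVP in the gas phase that comes to 23.2 kcal/mol. One functional is one witness, and a second opinion on the same geometries is worth having. That second opinion is a barrier in electronic energy above the complex of the two partners at ωB97M-V/def2-TZVP//B3LYP-D3(BJ)/def2-SVP in the gas phase that comes to 25.3 kcal/mol.

Past the top, look at the same two contacts again, at the product end of the stretch, and ask what length and bond order each has there. The optimised path shows that 100% into the stretch of the path in which the bonds change, the electronic energy at B3LYP-D3(BJ)/def2-SVP in the gas phase stands at 14.3 kcal/mol below the complex of the two partners; C5-C4 is 1.65 Å long (bond order 0.92), N2-C3 is 1.60 Å long (0.93).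

The question of sequence remains, and it needs the whole path, each bond followed over the entire stretch. Where is each new bond at the midpoint of its own change? For the carbon-carbon contact, C5-C4 is half changed at 51% of the stretch of the path in which the bonds change. For the nitrogen-carbon contact, N2-C3 is half changed at 50% of that stretch. As for the order of events, along the path N2-C3 and C5-C4 change together.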